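`C[c:2]1[n:4][n:6][cH:9][n:5][n:1]1.FC(F)(F)C(F)(F)[CH:8]=[CH2:10]>>C[C@@:2]12[N:4]=[N:6][C@@H:9]([N:5]=[N:1]1)[CH2:10][C@H:8]2C(F)(F)C(F)(F)F`

`C[c:2]1[n:4][n:6][cH:9][n:5][n:1]1.C[CH:8]=[CH2:10]>>C[C@:2]12[N:4]=[N:6][C@H:9]([N:5]=[N:1]1)[CH2:10][C@@H:8]2C`

Each of the two reactions drawn here, read from left to right, is a Diels-Alder reaction of an azine with an alkene or allene.

The pentafluoroethyl member and the methyl member share one azine, a tetrazine: a six-membered ring of four nitrogen atoms and two carbon atoms. Its ring runs C2, N4, N6, C9, N5, N1 and back to C2; C2 carries a methyl group, and C9 carries a hydrogen. The alkene in each member has a terminal methylene carbon, C10, double-bonded to C8, a carbon with one hydrogen. Across the ring, C2 and C9 are the two atoms that react with the alkene. Two bonds form in both members: C2-C8 and C9-C10. No bond is drawn as breaking apart. The C8-C10 bond drops to a single bond. In the azine ring, C2-N1, C2-N4, N5-C9 and N6-C9 drop to single bonds, while N1-N5 and N4-N6 rise to double bonds. The one group that is changed stands on C8: a pentafluoroethyl group in the pentafluoroethyl member, a methyl group in the methyl member, whose alkene is propene. C8 is itself a reacting atom, the one that gains the bond to C2, and the changed group is bonded directly to it. Each product is a bridged bicycle: C2 and C9 are bridgeheads, linked by three bridges of two atoms each, N1-N5, N4-N6 and C8-C10. All four nitrogen atoms remain in the product, and the methyl group on C2 stays in place.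

Which barrier is the lower is said only for gaps over 1.0 kcal/mol; a barrier means, for both members, the height above the separated molecules; each structure is the one optimised at B3LYP-D3(BJ)/def2-SVP, whatever the level of its energy; the barriers are given in electronic energy, in the gas phase.

At B3LYP-D3(BJ)/def2-SVP the calculation gives 11.8 kcal/mol for the pentafluoroethyl member and 9.7 kcal/mol for the methyl member: the methyl member has the lower barrier, by 2.1 kcal/mol.

The barriers at B3LYP-D3(BJ)/def2-TZVP are 17.5 kcal/mol for the pentafluoroethyl member and 13.0 kcal/mol for the methyl member; between the two lies a gap of 4.5 kcal/mol, the methyl member being the lower.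

Going from B3LYP-D3(BJ)/def2-SVP to B3LYP-D3(BJ)/def2-TZVP, the barrier of the pentafluoroethyl member moves by +5.7 kcal/mol, that of the methyl member by +3.3 kcal/mol; taken as the methyl member's barrier less the pentafluoroethyl member's, the gap is -2.1 kcal/mol at B3LYP-D3(BJ)/def2-SVP and -4.5 kcal/mol at B3LYP-D3(BJ)/def2-TZVP, a move of 2.4 kcal/mol.

Across 319 counted pairs of 277 reactions in this class, a single barrier moves by a median of 4.3 kcal/mol, the gap of a pair by a median of 0.7 kcal/mol, signs left aside; eight of ten gaps stay within 1.4 kcal/mol; of the 193 pairs whose gap is called at B3LYP-D3(BJ)/def2-SVP, the order at B3LYP-D3(BJ)/def2-TZVP is the same in 151, the reverse in none and too close to call in 42; this pair is one of those counted.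

Where a further pair of the class comes in, what the gap is at B3LYP-D3(BJ)/def2-SVP serves as the estimate at B3LYP-D3(BJ)/def2-TZVP, and eight of ten stay within 1.4 kcal/mol of that; the barriers themselves move at least twice as far: 4.3 kcal/mol in the median against 0.7 kcal/mol; none of these numbers says how accurate either level is.

For this pair the gap's move is 2.4 kcal/mol: beyond the 1.4 kcal/mol that covers eight cases of ten; the order of the two holds, with the methyl member the lower at B3LYP-D3(BJ)/def2-SVP as at B3LYP-D3(BJ)/def2-TZVP.

How often such an estimate holds was counted on some computed cases of the class; for further cases it may hold less often.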